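In `O=C(C(F)(F)F)[C:8]1=[CH:13][CH2:10][CH2:6][CH:12]=[CH:2]1.C[C:4]#[C:3]C>>O=C(C(F)(F)F)[c:8]1[cH:13][cH:10][cH:6][cH:12][cH:2]1.C/[CH:4]=[CH:3]\C` the bonds that have to be broken are C10-H10 and C6-H6, and the bonds that have to be made are H10-C4 and H6-C3. As drawn, from left to right, this step is a transfer of two hydrogens from a cyclohexadiene to an alkyne, drawn as one step.

What gives up the two hydrogens? The molecule `O=C([C:8]1=[CH:13][CH2:10][CH2:6][CH:12]=[CH:2]1)C(F)(F)F` is a six-membered carbon ring in which C8-C13 and C12-C2 are drawn as double bonds. C10 and C6 are neighbouring methylene carbons of that ring, each bearing two hydrogens. H10 leaves from C10 and H6 from C6.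

What sits next to the reacting carbons? C10 is bonded to C13, and C6 to C12; C13 and C12 each bear one hydrogen. C8 bears no hydrogen: it carries a carbonyl group, and the carbonyl carbon carries a trifluoromethyl group.

What takes the hydrogens up? The molecule `C[C:4]#[C:3]C` has a triple bond between C4 and C3, and each of these two carbons bears one methyl group and no hydrogen.

What is new at the end? The ring of `O=C([c:8]1[cH:13][cH:10][cH:6][cH:12][cH:2]1)C(F)(F)F` is a benzene ring: C10-C6, C10-C13, C6-C12 and C8-C2 gain double-bond character, C8-C13 and C12-C2 give up their drawn double-bond character, and C10 and C6 each bear one hydrogen. The molecule `C/[CH:4]=[CH:3]\C` has a double bond between C4 and C3, with the former H10 on C4, the former H6 on C3, and the two methyl groups drawn cis.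

Electronic energies in the gas phase, barriers from the separated molecules; both levels on geometries from B3LYP-D3(BJ)/def2-SVP. From B3LYP/def2-SVP to B3LYP-D3(BJ)/def2-SVP this step's barrier goes from 30.7 kcal/mol to 24.1 kcal/mol: by -6.6 kcal/mol. The moves of 46 steps computed alike in its class have the median -5.3 kcal/mol; eight of ten of those steps lie between -6.9 kcal/mol and -4.4 kcal/mol: this step lies inside that span. What carries over to a next step computed alike is the barrier at B3LYP/def2-SVP plus the class's median, with an allowance of 1.6 kcal/mol, as an estimate of the barrier at B3LYP-D3(BJ)/def2-SVP: the sum lay that near in eight of ten or more of the steps counted. Taken as it is, this step's barrier at B3LYP/def2-SVP misses the one at B3LYP-D3(BJ)/def2-SVP by 6.6 kcal/mol; the class's median added gives a sum of 25.4 kcal/mol, 1.3 kcal/mol away: within the allowance. This step is itself among the 46 steps counted. On the same geometries the more reliable ωB97M-V/def2-TZVP gives this step a barrier of 35.4 kcal/mol.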